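`COC(=O)[N-:3]/[N+:2](C)=[N:7]/C.COC[C:4]#[CH:9]>>COC[C:4]1=[CH:9][N:3](C(=O)OC)[N:2](C)[N:7]1C`

`COC(=O)[N-:3]/[N+:2](C)=[N:7]/C.CC[C:4]#[CH:9]>>CC[C:4]1=[CH:9][N:3](C(=O)OC)[N:2](C)[N:7]1C`

Each of the two reactions drawn here, read from left to right, is a 1,3-dipolar cycloaddition of an azimine to an alkyne.

The single change between the two structures is the group on C4: a methylene joined through oxygen to a methyl in the methoxymethyl member, a methylene joined directly to a methyl in the ethyl member. Everything else is shared. The azimine is the same molecule in both reactions, a chain of three nitrogens. N3 carries the formal negative charge and a methyl ester group, attached through its carbonyl carbon. N2 carries the formal positive charge and a methyl group. N7 carries a methyl group and is double-bonded to N2. The alkyne is terminal: C9 bears the hydrogen and C4 bears the varied group. Two bonds form in each reaction, N7-C4 and N3-C9, and no bond breaks as drawn. N7-N2 drops to a single bond, and C4-C9 is a triple bond on the left and a double bond on the right. The varied group therefore sits directly on an atom that gains a bond. Each product is a neutral five-membered ring of N3, N2, N7, C4 and C9, with the varied group on C4, next to N7.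

The geometries come from B3LYP-D3(BJ)/def2-SVP for both levels; the two barriers have the same kind of zero: the separated molecules; the barriers are given in electronic energy, in the gas phase; gaps of 1.0 kcal/mol or less are left uncalled.

For the methoxymethyl member the barrier at M06-2X/def2-TZVP is 11.8 kcal/mol, for the ethyl member it is 13.0 kcal/mol, a gap of 1.2 kcal/mol with the methoxymethyl member as the lower.

The methoxymethyl member comes to a barrier of 10.9 kcal/mol at ωB97M-V/def2-TZVP, the ethyl member to one of 12.2 kcal/mol: the methoxymethyl member has the lower barrier, by 1.3 kcal/mol.

From M06-2X/def2-TZVP to ωB97M-V/def2-TZVP the methoxymethyl member's barrier moves by -0.9 kcal/mol and the ethyl member's by -0.8 kcal/mol; with its sign, as the ethyl member's barrier less the methoxymethyl member's, the gap reads +1.2 kcal/mol and then +1.3 kcal/mol: a move of 0.1 kcal/mol.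

For the 570 pairs counted in this class, which 377 reactions make up, the same change of level moves a barrier by 1.0 kcal/mol in the median and a pair's gap by 0.4 kcal/mol, sizes without sign; eight of ten gaps move by 0.8 kcal/mol or less; the order that is called at M06-2X/def2-TZVP, in 402 pairs, stands at ωB97M-V/def2-TZVP in 358, is turned round in none and is too close to call in 44; the count takes in this pair too.

Where a further pair of the class comes in, the gap at ωB97M-V/def2-TZVP is estimated as the gap at M06-2X/def2-TZVP, plus or minus 0.8 kcal/mol in eight cases of ten; a single barrier is another matter: its median move, 1.0 kcal/mol, is at least twice the gap's, 0.4 kcal/mol; how true either level is lies outside these numbers.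

Worked on this pair: a move of 0.1 kcal/mol, within the allowance of 0.8 kcal/mol; the pair's order holds: the methoxymethyl member has the lower barrier at M06-2X/def2-TZVP and at ωB97M-V/def2-TZVP.

How often such an estimate holds was counted on some computed cases of the class; for further cases it may hold less often.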